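The forecaster could see the structures, the bonds that change, and the level and medium of the calculation, but it could see none of the computed numbers. The reaction as drawn is `C1CC1[N+:5](=[CH2:4])[O-:2].C[C:8]#[C:6]c1ccc(F)cc1>>C[C:8]1=[C:6](c2ccc(F)cc2)[O:2][N:5](C2CC2)[CH2:4]1`. The step drawn here, read from left to right, is a 1,3-dipolar cycloaddition of a nitrone to an alkyne. Partner A is `[CH2:4]=[N+:5]([O-:2])C1CC1`, which bears O2, C4 and N5, and partner B is `C[C:8]#[C:6]c1ccc(F)cc1`, which bears C6 and C8.

In partner A, N5 carries the cyclopropyl group and a formal positive charge. It is double-bonded to the methylene carbon C4 and single-bonded to O2, which carries a formal negative charge. In partner B, a triple bond joins C8, which bears the methyl group, to C6, which bears the fluorophenyl ring. Two bonds form, C4-C8 and O2-C6, and a five-membered ring closes through O2, N5, C4, C8 and C6. A double bond remains between C6 and C8, and the C4-N5 double bond becomes a single bond.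

The forecaster reasoned that the alkyne would have to bend both of its substituents away from linearity. It reasoned that this distortion would set the height of the barrier along with the loss of the dipole's delocalization. The forecaster expected C4-C8 to be the more advanced of the two forming bonds at the transition state. It reasoned that C4 would be the softer end of the dipole, and mistook C4 for the more nucleophilic end, which in a nitrone is the oxygen. It thought that C8 would be the more accessible alkyne carbon. The forecaster expected O2-C6 to trail because the aryl group on C6 would stabilize partial charge there. Both distances were thought to stay above their product values. The forecaster concluded that the transition state would be central.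

The calculation locates a saddle point with a single imaginary frequency of 392i cm-1, and along the path the bonds change in one stage. The optimised structure has C4-C8 measuring 2.09 Å at the transition state. The forecast of 2.20 Å for C4-C8 was 0.11 Å too long, which counts as a hit. The same structure has O2-C6 measuring 2.25 Å. The forecast of 2.30 Å for O2-C6 was 0.05 Å too long, which counts as a hit. The closed ring has C4-C8 measuring 1.51 Å at the product end of the path and O2-C6 measuring 1.38 Å.

Energies come next. The level is M06-2X/def2-TZVP//B3LYP-D3(BJ)/def2-SVP in the gas phase, the energies are given in electronic energy and a barrier is counted from the separated molecules, unless something else is named. The ring closure as a whole comes with a -45.4 kcal/mol reaction energy between the separate, relaxed molecules of the two sides, in electronic energy at M06-2X/def2-TZVP//B3LYP-D3(BJ)/def2-SVP in the gas phase. The separated molecules offer two pairings of frontier orbitals, with a gap of 5.3 eV from the HOMO of partner A to the LUMO of partner B at B3LYP-D3(BJ)/def2-SVP and a gap of 5.5 eV from the HOMO of partner B to the LUMO of partner A at B3LYP-D3(BJ)/def2-SVP. The climb divides into the cost of deforming each molecule and the interaction of the deformed pair. The 12.8 kcal/mol of electronic energy to distort partner A, the 12.1 kcal/mol of electronic energy to distort partner B and the electronic interaction energy of -15.0 kcal/mol between them add up to the barrier of 9.9 kcal/mol in electronic energy above the separated molecules at B3LYP-D3(BJ)/def2-SVP in the gas phase. The electronic distortion energy of partner A at B3LYP-D3(BJ)/def2-SVP in the gas phase, 12.8 kcal/mol, and that of partner B, 12.1 kcal/mol, are about the same. The two molecules face a barrier that comes to 17.1 kcal/mol above the separated molecules, in electronic energy at M06-2X/def2-TZVP//B3LYP-D3(BJ)/def2-SVP in the gas phase. The blind forecast of 16.5 kcal/mol for the barrier in electronic energy above the separated molecules at M06-2X/def2-TZVP//B3LYP-D3(BJ)/def2-SVP in the gas phase was 0.6 kcal/mol too low, which counts as a hit.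

How far have the bonds come at the saddle point? The charges are IAO charges and the bond orders are of Wiberg's kind, in the IAO basis, at B3LYP-D3(BJ)/def2-SVP. The two new bonds appear as C4-C8 with a bond order of 0.39 at the transition state and O2-C6 with a bond order of 0.25. Among the bonds of the starting molecules, the optimised structure has C4-N5 with a bond order of 1.35, C8-C6 with a bond order of 2.36 and N5-O2 with a bond order of 1.25. C4-C8 has covered 39% of the way to its product bond order. O2-C6 has covered 25% of the way to its product bond order. The two forming bonds have made 32% of their change in bond order on average. Of the stretching of the two forming bonds in the imaginary mode, C4-C8 makes up 77%. Along the path C4-C8 changes before O2-C6. The blind forecast that the transition state would be central does not hold: this is an early transition state.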